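How high is the barrier of this step? The answer begins with the drawing: `[Pd+:5]([c:2]1c(-c2nc3c(cccc3)c(NCCN3CCCC3)n2)[nH]c2ccccc12)(<-[OH:1][B-:4](O)([c:6]1ccc(cc1)F)O)<-[P:3](C)(C(C)(C)C)C(C)(C)C>>[Pd:5](<-[OH:1][B:4](O)O)([c:2]1c(-c2nc3ccccc3c(NCCN3CCCC3)n2)[nH]c2c1cccc2)(<-[P:3](C(C)(C)C)(C)C(C)(C)C)[c:6]1ccc(cc1)F`

The neural network potential OrbMol v2 provided both geometries and energies.

Read the left side first. Pd5 carries a positive charge and holds C2, a ring carbon of an indole whose free nitrogen-hydrogen group sits in the five-membered ring. The neighbouring ring carbon of that indole bears a quinazoline, and the quinazoline in turn carries a secondary amine with an ethyl chain ending in a pyrrolidine nitrogen. This whole arm stays away from the metal in the drawing. The phosphine is di-tert-butylmethylphosphine, bound through P3. The last drawn contact on Pd5 is O1, a hydroxyl oxygen on B4. B4 carries a negative charge, further hydroxyl groups and C6, a ring carbon of a fluorophenyl group. That fluorophenyl group is the one that moves.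

In kind, the step is a transmetalation from boron to palladium.

The bond Pd5-C6 is completed, and C6-B4 is lost. The drawing leaves it out, but C6 bridges B4 and Pd5 from the start.

Only this step of the coupling was computed, starting from the bound boronate.

The drawing leaves several questions open. How far has C6 travelled at the top? How are the atoms arranged around Pd5 there? What keeps the boron fragment attached to the metal while the ring crosses? What happens at B4? And what do the bystander bonds Pd5-C2 and Pd5-P3 do?

Pd5-C6 is 2.15 Å at the top, against 2.34 Å at the outset and 2.03 Å at the finish. C6-B4 moves from 1.65 Å at the outset to 2.00 Å at the top. At the top the four atoms on Pd5 pair off, C6 across from P3 and O1 across from C2. Pd5-O1 goes from 2.13 Å at the outset to 2.17 Å at the top. B4-O1 moves from 1.55 Å through 1.47 Å at the top to 1.40 Å. The sum of the three oxygen-boron-oxygen angles at B4 is 329° at the outset, 342° at the top and 360° at the finish. Pd5-C2 is 1.96 Å at the outset, 1.97 Å at the top and 1.97 Å at the finish. Pd5-P3 is 2.28 Å at the outset, 2.33 Å at the top and 2.41 Å at the finish. At the finish the boron fragment is neutral boric acid, attached to Pd5 through O1, and the metal carries the indole carbon, the fluorophenyl carbon and the phosphine.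

The potential was built to copy ωB97M-V/def2-TZVPD.

That leaves the energies.

Barriers count from the starting minimum, in gas-phase electronic energy.

Returning to the opening question, the step has a barrier of 11.4 kcal/mol.

A single starting conformer stands behind the barrier.

The end lies at -0.3 kcal/mol against the start, which counts as level.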